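Which bonds change when this bicyclic lactone gives up carbon dioxide, and what barrier does the step have?

Look at what the drawing puts on and next to the reacting atoms: `O=[C:10]1[C@@H:1]2[C:5](C(F)(F)F)=[CH:6][C@H:4]([O:9]1)[C:11](C(F)(F)F)=[CH:2]2>>O=[C:10]=[O:9].FC(F)(F)[c:5]1[cH:1][cH:2][c:11](C(F)(F)F)[cH:4][cH:6]1`. The step drawn here, read from left to right, is a retro-Diels-Alder loss of carbon dioxide from the bicyclic adduct of a 2-pyrone and an alkyne.

The bridgeheads are C1 and C4, and each carries one hydrogen. C1 holds the carbonyl carbon C10 of the lactone bridge, and C4 holds the ring oxygen O9 of that bridge. C10 also bears the carbonyl oxygen, and O9 is joined to C10, which makes this bridge an ester link of two atoms. The other two bridges are alkenes, C5 and C6 on one side, C11 and C2 on the other. C5, bonded to C1, bears a trifluoromethyl group, and its partner C6, bonded to C4, bears a hydrogen. C11, bonded to C4, bears the second trifluoromethyl group, and its partner C2, bonded to C1, bears a hydrogen. Each bridgehead has one substituted and one unsubstituted alkene carbon beside it. Each pair of bridges closes a six-membered ring.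

In the step, C1-C10 and C4-O9 break. O9-C10 rises to a double bond, and the lactone bridge leaves as carbon dioxide, with C10 now bearing two oxygens. The other product is a benzene ring of C1, C2, C11, C4, C6 and C5, in which C1-C5, C1-C2, C6-C4 and C4-C11 gain double-bond character. C1 and C4 now bear one hydrogen and two ring neighbours each.

Barriers from the reactant at its lowest located minimum, in electronic energy, in the gas phase, on geometries optimised at B3LYP-D3(BJ)/def2-SVP. This step's barrier is 16.1 kcal/mol at B3LYP-D3(BJ)/def2-SVP and 14.6 kcal/mol at B3LYP-D3(BJ)/def2-TZVP: it moves by -1.5 kcal/mol. The 357 steps of its class computed alike show -1.6 kcal/mol in the median for that change, eight of ten between -2.0 kcal/mol and -1.3 kcal/mol: this step lies inside that span. A next step of this class computed alike: its barrier at B3LYP-D3(BJ)/def2-SVP plus the class's median, give or take 0.4 kcal/mol, is what to expect at B3LYP-D3(BJ)/def2-TZVP: it held in eight of ten or more of these steps. Left as it stands, this step's 16.1 kcal/mol at B3LYP-D3(BJ)/def2-SVP lies 1.5 kcal/mol from its barrier at B3LYP-D3(BJ)/def2-TZVP; the sum with the median, 14.5 kcal/mol, is 0.1 kcal/mol off, within the allowance. The 357 steps counted include this step.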